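`C[B:2](C)[C@@H:8]1[CH:3]=[CH:7][CH:5]=[C:9]1c1cccc(Cl)c1`

How high is the barrier for this boron shift, and which number do I mean when I say "the barrier"?

Let us start with the drawing, before any energy. A five-membered carbon ring carries a dimethylboryl group on C8, the one saturated ring carbon, which also keeps its hydrogen. Right next to it sits C9, a trigonal ring carbon that bears the chlorophenyl group. The remaining ring atoms C3, C7 and C5 each carry one hydrogen. Written out, the step is `C[B:2](C)[C@@H:8]1[CH:3]=[CH:7][CH:5]=[C:9]1c1cccc(Cl)c1>>C[B:2](C)[C@:9]1(c2cccc(Cl)c2)[CH:8]=[CH:3][CH:7]=[CH:5]1`. As drawn, from left to right, this step is a [1,5]-sigmatropic shift of a boryl group around a cyclopentadiene ring.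

Reading the two sides against each other, B2-C9 forms and B2-C8 breaks. C8-C3 rises to a double bond and C5-C7 rises to a double bond, while C9-C5 drops to a single bond and C7-C3 drops to a single bond. So C9 ends up saturated, holding both boron and the chlorophenyl group, and C8 becomes part of the diene.

What would one expect before any calculation? The forecaster reasoned that the empty p orbital on boron should make the walk easy. The forecaster argued that the chlorophenyl group should lose its conjugation with the diene in the product. It expected the aryl ring to be pressed against the two methyl groups on boron. The forecaster concluded that these costs should make the step somewhat uphill.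

Now to your second question. One saddle point can be quoted as several numbers, all correct, and each needs its energy, zero, level and medium named. The level is ωB97M-V/def2-TZVP//B3LYP-D3(BJ)/def2-SVP in the gas phase and the energies are given in electronic energy, unless something else is named; a barrier is counted from the reactant at its lowest located minimum. From that reactant the calculation finds a 7.5 kcal/mol barrier in electronic energy above the reactant at its lowest located minimum at ωB97M-V/def2-TZVP//B3LYP-D3(BJ)/def2-SVP in the gas phase. For the climb, the blind forecast of 12.0 kcal/mol for the barrier in electronic energy above the reactant at its lowest located minimum at ωB97M-V/def2-TZVP//B3LYP-D3(BJ)/def2-SVP in the gas phase came out 4.5 kcal/mol too high.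

The same saddle point and minima can be scored by other methods. With the saddle point and the minima on both sides kept as optimised at B3LYP-D3(BJ)/def2-SVP, the barrier in electronic energy above the reactant at its lowest located minimum in the gas phase comes to 9.7 kcal/mol at B3LYP-D3(BJ)/def2-SVP, 10.4 kcal/mol at B3LYP-D3(BJ)/def2-TZVP, 7.3 kcal/mol at M06-2X/6-311+G(d,p), 6.9 kcal/mol at PBE0-D3(BJ)/def2-SVP and 7.5 kcal/mol at ωB97M-V/def2-TZVP. Each of these can be set against the method used for the geometries. Start with the basis set: in electronic energy in the gas phase, the change from B3LYP-D3(BJ)/def2-SVP to B3LYP-D3(BJ)/def2-TZVP//B3LYP-D3(BJ)/def2-SVP moves the barrier, counted from the reactant at its lowest located minimum, by 0.7 kcal/mol, which counts as about the same. With another functional, in electronic energy in the gas phase, the change from B3LYP-D3(BJ)/def2-SVP to M06-2X/6-311+G(d,p)//B3LYP-D3(BJ)/def2-SVP lowers the barrier, counted from the reactant at its lowest located minimum, by 2.4 kcal/mol. Finally, in electronic energy in the gas phase, the change from B3LYP-D3(BJ)/def2-SVP to PBE0-D3(BJ)/def2-SVP//B3LYP-D3(BJ)/def2-SVP lowers the barrier, counted from the reactant at its lowest located minimum, by 2.8 kcal/mol.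

That leaves the place where the step leads. The path first shows a reaction energy of 8.0 kcal/mol in electronic energy between the minima at the two ends of the path at B3LYP-D3(BJ)/def2-SVP in the gas phase. It also has a reaction energy of 5.8 kcal/mol in electronic energy between the minima at the two ends of the path at ωB97M-V/def2-TZVP//B3LYP-D3(BJ)/def2-SVP in the gas phase. The two sides show a reaction energy of 5.8 kcal/mol in electronic energy between the separate, relaxed molecules of the two sides at ωB97M-V/def2-TZVP//B3LYP-D3(BJ)/def2-SVP in the gas phase. On the energy of the product side, the blind forecast of 4.0 kcal/mol for the reaction energy in electronic energy between the separate, relaxed molecules of the two sides at ωB97M-V/def2-TZVP//B3LYP-D3(BJ)/def2-SVP in the gas phase came out 1.8 kcal/mol too low, which counts as a hit.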